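Start at the reactant end of the path and take nothing on trust except the drawing. The reaction as drawn is `CC(=O)OCc1cc[c:7]([N:5]=[N+:4]=[N-:6])[n:8]c1>>CC(=O)OCc1cc[c:7]2[n:5][n:4][n:6][n:8]2c1`. As drawn, from left to right, this step is an azide-tetrazole ring closure.

What does the drawing itself settle? On the left stands a pyridine ring. Its nitrogen is N8, and the ring carbon next to it, C7, carries an azide chain. N5 is the chain atom bonded to C7, N4 is the central atom with a positive formal charge, and N6 is the terminal atom with a negative formal charge. Elsewhere on the ring sits an acetoxymethyl group, drawn the same on both sides of the arrow. On the right, the drawing shows no formal charges. The product as drawn has a five-membered ring fused to a six-membered ring. The new ring runs through C7, N5, N4, N6 and N8.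

Which bonds have to be watched? N8-N6 is the new bond, and nothing is marked as breaking. C7-N5 and N4-N6 also stand on the list of bonds that change, and their drawn forms alone do not say how far each one goes.

That leaves several things the drawing cannot tell. How much energy does the step cost? Where on the path does the transition state lie? Does the path run in one stage or in more than one? How long is N8-N6 at the points worth inspecting, and how strong is it there?

Those last two questions need a length and a bond order, and the terms have to be clear: by bond order is meant the Wiberg bond order in the IAO basis, by charge the IAO charge. Every height needs its terms stated as well. Here the level is B3LYP-D3(BJ)/def2-SVP in the gas phase and the energies are given in electronic energy, unless something else is named; a barrier is counted from the minimum at the reactant end of the path.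

Now look at N8-N6 partway up the climb. 24% into the stretch of the path in which the bonds change, the electronic energy at B3LYP-D3(BJ)/def2-SVP in the gas phase stands at 18.5 kcal/mol above the minimum at the reactant end of the path; N8-N6 is 2.23 Å long (bond order 0.22).

Is this the top? A height on its own cannot say, so the position of the maximum has to be established. The transition state lies at 48% of the stretch of the path in which the bonds change. And how high is that maximum? The calculation gives a 20.6 kcal/mol barrier in electronic energy above the minimum at the reactant end of the path at B3LYP-D3(BJ)/def2-SVP in the gas phase, set beside a 20.2 kcal/mol barrier in electronic energy above the minimum at the reactant end of the path at ωB97M-V/def2-TZVP//B3LYP-D3(BJ)/def2-SVP in the gas phase.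

A position on the path still needs grading against the bond changes themselves. Judged by how far the bond changes have come, the transition state is early. The number of stages also remains open. The path runs in one stage.

Back to the atoms: what does N8-N6 look like at the neighbouring point on the path? 49% into the stretch of the path in which the bonds change, the electronic energy at B3LYP-D3(BJ)/def2-SVP in the gas phase stands at 20.6 kcal/mol above the minimum at the reactant end of the path; N8-N6 is 1.96 Å long (bond order 0.47).

The point at 49% of that stretch is not the path's end: its energy stands 19.0 kcal/mol above the minimum at the product end of the path. The calculation then gives a 1.6 kcal/mol reaction energy in electronic energy between the minima at the two ends of the path at B3LYP-D3(BJ)/def2-SVP in the gas phase. On the same geometries the more reliable ωB97M-V/def2-TZVP gives this step a reaction energy of -4.1 kcal/mol. In electronic energy the step is therefore downhill, not uphill.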